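Take the drawn structures, `[N-:3]=[N+:4]=[O:6].C[C:1](C)=[CH:8]Oc1ccccc1>>C[C:1]1(C)[O:6][N:4]=[N:3][C@@H:8]1Oc1ccccc1`, and start with the groups on the reacting atoms: C1 carries two methyl groups, while C8 carries one hydrogen and a phenoxy group, bound through its oxygen. Now look across at the chain N3, N4, O6. You see no other group on it; N3 bears the formal negative charge, N4 the formal positive one. As drawn, from left to right, this step is a 1,3-dipolar cycloaddition of nitrous oxide to an alkene. To name the players, partner A is `[N-:3]=[N+:4]=[O:6]`, which bears N3, N4 and O6, and partner B is `C[C:1](C)=[CH:8]Oc1ccccc1`, which bears C1 and C8.

What has to change? Two bonds form: O6-C1 joins the oxygen to the carbon with the two methyl groups, and N3-C8 joins the end nitrogen to the carbon with the phenoxy group. The product therefore holds a ring of five atoms. C1-C8 drops to a single bond, and so does O6-N4. Two questions are open now. How far have the new bonds come at the transition state? And what does it cost to bring each partner into shape?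

Begin with the lengths. At the saddle point, where the reacting atoms form a ring of five atoms, the optimised structure has 2.10 Å for O6-C1 and 2.06 Å for N3-C8 at the transition state. Compare the finished ring, with an O6-C1 distance of 1.46 Å at the product end of the path and an N3-C8 distance of 1.48 Å.

Lengths alone leave you asking how much bonding is there, so you need a second measure. For this, by bond order is meant the Wiberg bond order in the IAO basis, by charge the IAO charge, at B3LYP-D3(BJ)/def2-SVP. At the saddle point you find O6-C1 with a bond order of 0.30 at the transition state and N3-C8 with a bond order of 0.40. What about the bonds of the partners themselves? The structure has O6-N4 with a bond order of 1.38, C1-C8 with a bond order of 1.39 and N3-N4 with a bond order of 2.07. How far along the path does that place you? The two forming bonds have made 38% of their change in bond order on average. The transition state is early, and the path has a single stage.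

Now for the energies. From here on, unless the sentence names something else, read every energy as free energy (low modes after Grimme, 1 M) at PBE0-D3(BJ)/def2-TZVP on geometries from B3LYP-D3(BJ)/def2-SVP in the gas phase and every barrier as measured from the complex of the two partners. How high is the climb? The calculation gives a 33.1 kcal/mol barrier in free energy (low modes after Grimme, 1 M) above the complex of the two partners at PBE0-D3(BJ)/def2-TZVP//B3LYP-D3(BJ)/def2-SVP in the gas phase.

What does each partner pay to be bent into shape? The electronic distortion energy of partner B at B3LYP-D3(BJ)/def2-SVP in the gas phase, 11.9 kcal/mol, is smaller than that of partner A, 35.7 kcal/mol. Put the pieces of that balance side by side, and you see that the 35.7 kcal/mol of electronic energy to distort partner A, the 11.9 kcal/mol of electronic energy to distort partner B and the electronic interaction energy of -23.3 kcal/mol between them add up to the barrier of 24.3 kcal/mol in electronic energy above the separated molecules at B3LYP-D3(BJ)/def2-SVP in the gas phase.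

Where does the step end, then? Ask the calculation, and you get a reaction energy that comes to -2.3 kcal/mol in free energy (low modes after Grimme, 1 M) between the minima at the two ends of the path at PBE0-D3(BJ)/def2-TZVP//B3LYP-D3(BJ)/def2-SVP in the gas phase.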